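Let's start with what the forecaster sees: the structures, the bonds that change, the level and the medium, and not one number from the calculation. We write the step on the board: `[H]/[N:4]=[CH:3]/[C:6](C)(N)/[C:7](C)=N/C>>C/N=[C:7](\C)[NH:4]/[CH:3]=[C:6](/C)N`. On the left, N4 carries a hydrogen and is doubly bonded to C3. C3 is joined to C6, which carries a methyl group, an amino group and C7. C7 carries a methyl group and a double bond to a nitrogen that has a methyl group of its own. On the right, C7 is bonded to N4 and keeps its methyl group and its double bond to nitrogen, while C3 is doubly bonded to C6, which keeps its methyl and amino groups. Read as bonds, N4-C7 forms, C7-C6 breaks, C6-C3 rises to a double bond and N4-C3 drops to a single bond. C7 moves from C6 to N4. At the transition state the reacting atoms form a ring of four atoms: N4, C3, C6 and C7.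

From these structures alone, one would expect help from the amino group on C6. The forecaster reasoned that this group would support C6 as C7 leaves. It reasoned that C7 would act as an electrophile and N4 as a nucleophile. That polar character should ease the barrier compared with an unassisted shift of a carbon fragment across four centres. The forecaster argued that the four-membered arrangement would still be costly, and that a full carbon-carbon single bond would have to break. Both C7-C6 and N4-C7 should be partial bonds at the transition state, with C7-C6 stretched and N4-C7 still long. The forecaster concluded that breaking and making would be roughly equally far on, and that the transition state should be central.

Now we turn to the calculation. The saddle point it locates has a single imaginary frequency of 446i cm-1. C7-C6 makes up 83% of the stretching of the two forming and breaking bonds in the imaginary mode, and N4-C7 makes up 17% of the stretching of the two forming and breaking bonds in the imaginary mode. The breaking bond begins with C7-C6 measuring 1.54 Å at the reactant end of the path and reaches C7-C6 measuring 1.91 Å at the transition state. The forecast of 2.10 Å for C7-C6 came out 0.19 Å too long. On the new bond we have N4-C7 measuring 1.53 Å. The forecast of 1.90 Å for N4-C7 came out 0.37 Å too long. The path closes with N4-C7 measuring 1.39 Å at the product end of the path.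

Energy goes on the board next. What follows is electronic energy at ωB97M-V/def2-TZVP on geometries from B3LYP-D3(BJ)/def2-SVP in the gas phase wherever nothing else is named, with each barrier counted from the minimum at the reactant end of the path. For the climb, the calculation gives a barrier in electronic energy above the minimum at the reactant end of the path at ωB97M-V/def2-TZVP//B3LYP-D3(BJ)/def2-SVP in the gas phase that comes to 65.3 kcal/mol. The blind forecast of 35.0 kcal/mol for the barrier in electronic energy above the minimum at the reactant end of the path at ωB97M-V/def2-TZVP//B3LYP-D3(BJ)/def2-SVP in the gas phase came out 30.3 kcal/mol too low. The whole step ends with a reaction energy of -5.8 kcal/mol in electronic energy between the minima at the two ends of the path at ωB97M-V/def2-TZVP//B3LYP-D3(BJ)/def2-SVP in the gas phase.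

We turn to the electrons now. The bond orders are of Wiberg's kind, in the IAO basis and the charges are IAO charges, at B3LYP-D3(BJ)/def2-SVP. Among the charges, we find a charge of -0.43 e on N4 at the reactant end of the path and then a charge of -0.18 e on N4 at the transition state. Then come a charge of 0.17 e on C7 at the reactant end of the path and a charge of 0.21 e on C7 at the transition state. The board also takes a charge of 0.11 e on C6 at the reactant end of the path and a charge of 0.03 e on C6 at the transition state.

Around C7 the calculation has an N4-C7 bond order of 0.81 and a C7-C6 bond order of 0.55. The two remaining bonds show a C6-C3 bond order of 1.09 and an N4-C3 bond order of 1.67. N4-C7 has made 71% of its change in bond order, and C7-C6 has made 42% of its change in bond order. At the transition state, C7-C6 is less advanced than N4-C7. Making is thus further ahead of breaking than in the blind forecast, which had the two roughly equally far on. Along the path the bonds change in one stage. On average the two forming and breaking bonds stand at 56% of their change in bond order at the transition state, with a synchronicity of 0.74 at the transition state. Where on the path does that place the saddle point? The blind forecast that the transition state would be central holds: this is a central transition state.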